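Drawn out, `CCO[C@H:7]1[O:2][O:1][O:6][C@@H:8]1C` is a five-membered ring of two carbons and three oxygens in a row. C7 carries an ethoxy group and is bonded to O2. C8 carries a methyl group and is bonded to O6. O1 sits between O2 and O6. In this step C7-C8 breaks and O1-O6 breaks. C8 and O6 leave as the aldehyde `CC=O`. C7, O2 and O1 leave with the ethoxy group as `CCO/[CH:7]=[O+:2]/[O-:1]`, drawn with a positive charge on O2 and a negative charge on O1.

From the structures alone, the forecaster reasoned that the ether oxygen next to C7 would donate a lone pair into the positive end of the charged fragment. It reasoned that this help should already be felt at the saddle point, so the barrier was expected to come in under that of a ring without substituents. The forecaster thought the methyl group on C8 would add a small further gain. The forecaster pictured the ring as a high starting point with a weak oxygen-oxygen bond, so the two fragments were expected to lie clearly below it in energy.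

A word on bookkeeping before any energy appears: what follows is electronic energy at ωB97M-V/def2-TZVP on geometries from B3LYP-D3(BJ)/def2-SVP in the gas phase wherever nothing else is named, with each barrier counted from the reactant at its lowest located minimum. For the climb to the saddle point the calculation finds a barrier of 29.1 kcal/mol in electronic energy above the reactant at its lowest located minimum at ωB97M-V/def2-TZVP//B3LYP-D3(BJ)/def2-SVP in the gas phase. The blind forecast of 12.0 kcal/mol for the barrier in electronic energy above the reactant at its lowest located minimum at ωB97M-V/def2-TZVP//B3LYP-D3(BJ)/def2-SVP in the gas phase was 17.1 kcal/mol too low. On the balance between ring and fragments, the blind forecast of -8.0 kcal/mol for the reaction energy in electronic energy between the separate, relaxed molecules of the two sides at ωB97M-V/def2-TZVP//B3LYP-D3(BJ)/def2-SVP in the gas phase was 8.5 kcal/mol too low.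

That barrier is only one way of quoting this saddle point. Zero-point energy is the vibrational energy that a molecule keeps even in its lowest vibrational state. Once it is included, going from electronic energy to electronic energy with zero-point energy at B3LYP-D3(BJ)/def2-SVP in the gas phase lowers the barrier, counted from the reactant at its lowest located minimum, by 1.8 kcal/mol. The next kind brings in the thermal terms, and going from electronic energy to enthalpy at B3LYP-D3(BJ)/def2-SVP in the gas phase lowers the barrier, counted from the reactant at its lowest located minimum, by 1.7 kcal/mol. With the free-energy terms on top, the same saddle point stands at a barrier of 27.4 kcal/mol in free energy (harmonic, 1 atm) above the reactant at its lowest located minimum at ωB97M-V/def2-TZVP//B3LYP-D3(BJ)/def2-SVP in the gas phase. Treating the soft vibrations another way leaves a barrier of 27.3 kcal/mol in free energy (low modes after Grimme, 1 atm) above the reactant at its lowest located minimum at ωB97M-V/def2-TZVP//B3LYP-D3(BJ)/def2-SVP in the gas phase. Changing the standard state as well leads to a barrier of 27.3 kcal/mol in free energy (low modes after Grimme, 1 M) above the reactant at its lowest located minimum at ωB97M-V/def2-TZVP//B3LYP-D3(BJ)/def2-SVP in the gas phase. ωB97M-V/def2-TZVP puts the barriers of this class too high, and here B3LYP-D3(BJ)/def2-SVP happens to be the better guide: in the gas phase it gives this step an electronic barrier of 18.4 kcal/mol above the reactant at its lowest located minimum.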